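The bonds to settle in `CC(C)(C)O/[C:4](=[CH:9]/[CH-:3][N+:2]#[C:6]C)[CH3:7]>>CC(C)(C)O[C:4](/[CH:9]=[CH:3]\[N:2]=[CH:6]\C)=[CH2:7]` are these: H7-C7 has to break and H7-C6 has to form. I read the left side. H7 sits on C7, a methyl carbon attached to C4. It has to land on C6, which carries the other methyl group. The atoms between them run C4, C9, C3, N2. The rest of the chain has to change as well. C7-C4 rises to a double bond. C4-C9 drops to a single bond. C9-C3 rises to a double bond. N2-C6 drops from a triple to a double bond. On the left, N2 carries a formal plus and C3 a formal minus; on the right, both charges are gone. The oxygen with its tert-butyl group stays on C4.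

The step drawn here, read from left to right, is a [1,6] shift of hydrogen from a methyl group, cis to the dipole on the far carbon of the vinyl group, to the nitrile carbon of a C-vinyl nitrile ylide, giving a 2-azatriene.

Two questions are open. How high is the barrier? How far does that number differ from level to level? Unless the sentence names something else, read every energy as electronic energy at B3LYP-D3(BJ)/def2-SVP in the gas phase and every barrier as measured from the minimum at the reactant end of the path. The saddle point and the minima on both sides were optimised at B3LYP-D3(BJ)/def2-SVP, and each other level I use is a single point on those geometries.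

I start at the geometry's own level. The calculation has a barrier that comes to 9.3 kcal/mol above the minimum at the reactant end of the path, in electronic energy at B3LYP-D3(BJ)/def2-SVP in the gas phase. For the step as a whole, I note a -19.7 kcal/mol reaction energy between the minima at the two ends of the path, in electronic energy at B3LYP-D3(BJ)/def2-SVP in the gas phase.

Now I change the basis set. The step has a barrier that comes to 10.4 kcal/mol above the minimum at the reactant end of the path, in electronic energy at B3LYP-D3(BJ)/def2-TZVP//B3LYP-D3(BJ)/def2-SVP in the gas phase. Its two ends are separated by a -21.1 kcal/mol reaction energy between the minima at the two ends of the path, in electronic energy at B3LYP-D3(BJ)/def2-TZVP//B3LYP-D3(BJ)/def2-SVP in the gas phase. Going from B3LYP-D3(BJ)/def2-SVP to B3LYP-D3(BJ)/def2-TZVP//B3LYP-D3(BJ)/def2-SVP, in electronic energy in the gas phase, raises the barrier, counted from the minimum at the reactant end of the path, by 1.1 kcal/mol.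

I keep that basis set and change the functional. Here I find a barrier that comes to 8.5 kcal/mol above the minimum at the reactant end of the path, in electronic energy at PBE0-D3(BJ)/def2-TZVP//B3LYP-D3(BJ)/def2-SVP in the gas phase. The same structures yield a -21.1 kcal/mol reaction energy between the minima at the two ends of the path, in electronic energy at PBE0-D3(BJ)/def2-TZVP//B3LYP-D3(BJ)/def2-SVP in the gas phase. Going from B3LYP-D3(BJ)/def2-SVP to PBE0-D3(BJ)/def2-TZVP//B3LYP-D3(BJ)/def2-SVP, in electronic energy in the gas phase, moves the barrier, counted from the minimum at the reactant end of the path, by 0.8 kcal/mol: the two values count as about the same.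

One more functional goes with this basis set. The saddle point now stands at a barrier that comes to 12.2 kcal/mol above the minimum at the reactant end of the path, in electronic energy at ωB97M-V/def2-TZVP//B3LYP-D3(BJ)/def2-SVP in the gas phase. The two minima are separated by a -25.4 kcal/mol reaction energy between the minima at the two ends of the path, in electronic energy at ωB97M-V/def2-TZVP//B3LYP-D3(BJ)/def2-SVP in the gas phase. Going from B3LYP-D3(BJ)/def2-SVP to ωB97M-V/def2-TZVP//B3LYP-D3(BJ)/def2-SVP, in electronic energy in the gas phase, raises the barrier, counted from the minimum at the reactant end of the path, by 2.9 kcal/mol.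

Next I take the other basis set. The computed step has a barrier that comes to 12.6 kcal/mol above the minimum at the reactant end of the path, in electronic energy at M06-2X/6-311+G(d,p)//B3LYP-D3(BJ)/def2-SVP in the gas phase. Its two ends show a -23.7 kcal/mol reaction energy between the minima at the two ends of the path, in electronic energy at M06-2X/6-311+G(d,p)//B3LYP-D3(BJ)/def2-SVP in the gas phase. Going from B3LYP-D3(BJ)/def2-SVP to M06-2X/6-311+G(d,p)//B3LYP-D3(BJ)/def2-SVP, in electronic energy in the gas phase, raises the barrier, counted from the minimum at the reactant end of the path, by 3.3 kcal/mol.

I finish with one more functional on that basis set. The same saddle point has a barrier that comes to 11.1 kcal/mol above the minimum at the reactant end of the path, in electronic energy at ωB97X-D/6-311+G(d,p)//B3LYP-D3(BJ)/def2-SVP in the gas phase. Between its minima lies a -24.2 kcal/mol reaction energy between the minima at the two ends of the path, in electronic energy at ωB97X-D/6-311+G(d,p)//B3LYP-D3(BJ)/def2-SVP in the gas phase. Going from B3LYP-D3(BJ)/def2-SVP to ωB97X-D/6-311+G(d,p)//B3LYP-D3(BJ)/def2-SVP, in electronic energy in the gas phase, raises the barrier, counted from the minimum at the reactant end of the path, by 1.8 kcal/mol.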